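Bonds to make and break, read off `c1cccc([C@H](c2[c:9](c3CCCCCCc3oc2=O)[O-:8])C)c1.[CH2:2]([Br:6])C=C>>[O:8]([c:9]1c2c(CCCCCC2)oc(=O)c1[C@@H](c1ccccc1)C)[CH2:2]C=C.[Br-:6]`: O8-C2 is the new bond, and C2-Br6 breaks. In the substrate the formal negative charge sits on O8, which is bonded to the ring carbon C9. C2 is the methylene carbon of the allyl bromide and carries Br6. In the products O8 holds the allyl group through C2, and the negative charge sits on the free bromide.

The change drawn is a substitution of halide by an aryloxide.

What I want straight in my head is what "the barrier" means for this one saddle point. How high is it? Does the answer change with the kind of energy I quote? And does it change with the zero I count from?

Note for later: counting starts at the separate molecules, in gas-phase electronic energy, where nothing else is named. Both geometries and energies were obtained with OrbMol v2, a neural network potential.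

So the number to write down for this saddle point is a barrier of 6.9 kcal/mol, in electronic energy, above the isolated molecules. The path started from one initial conformer.

Now the kind of energy. The next kind I have for this step is free energy, and its low modes need a reminder. In the treatment after Grimme, each vibration's entropy lies between that of a harmonic oscillator and that of a free rotor, the softer the vibration the closer to the rotor, while zero-point energy and enthalpy stay harmonic. Free energy assigns the same saddle point a barrier of 21.3 kcal/mol, in free energy (298 K, 1 atm, low modes after Grimme), above the isolated molecules. Put as a shift, the barrier measured from the separated molecules goes up by 14.4 kcal/mol as free energy is used instead of electronic energy.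

Now the zero. Two molecules apart give one reference, and the two partners held together as a pair give another. How high is the saddle point above that pair? The computation gives a barrier of 19.8 kcal/mol, in electronic energy, above the two partners' complex. Put as a gap between the two zeros, the electronic barrier is 12.9 kcal/mol higher from the two partners' complex than from the separate molecules. The free-energy entry for the pair is a barrier of 20.3 kcal/mol, in free energy, above the complex of both partners. The potential approximates ωB97M-V/def2-TZVPD.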